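`C1CC(/[CH:5]=[CH:3]/[CH2:4][B:2]2OCCO2)C1`

A: B2-C5 forms and B2-C4 breaks, and that is the exchange at boron as drawn: `C1CC(/[CH:5]=[CH:3]/[CH2:4][B:2]2OCCO2)C1>>C1CC([C@H:5]([CH:3]=[CH2:4])[B:2]2OCCO2)C1`. As drawn, from left to right, this step is a 1,3-borotropic shift of an allylboron compound.

B: What does the carbon chain look like on either side of the arrow?

A: On the left, C4 is a methylene carbon carrying B2, and C3 is doubly bonded to C5. On the right, B2 stands on C5, and C3 is doubly bonded to C4, a methylene end. C5 carries the carbon ring on both sides. That carbon ring has four members and the ring holding the two oxygens has five, on both sides of the arrow.

B: So the double bond moves as well?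

A: As drawn, C4-C3 rises to a double bond and C3-C5 drops to a single bond. C5 is a stereocentre on the right-hand side.

B: C3 stands between C4 and C5, and B2 has to end up bonded to C5. What do we follow along the path?

A: Lengths, bond orders and energies. The level is B3LYP-D3(BJ)/def2-SVP in the gas phase and the energies are given in electronic energy, unless something else is named; a barrier is counted from the minimum at the reactant end of the path. Bond orders are Wiberg bond orders in the IAO basis and charges are IAO charges.

B: Take B2-C5 and B2-C4 in the opening part of the stretch in which the bonds change. How long are they, and how high does the energy stand there?

A: 2% into the stretch of the path in which the bonds change, the electronic energy at B3LYP-D3(BJ)/def2-SVP in the gas phase stands at 17.6 kcal/mol above the minimum at the reactant end of the path; B2-C5 is 2.49 Å long (bond order 0.09), B2-C4 is 1.57 Å long (0.92).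

B: C4 and C5 are the atoms to watch at the saddle point. Where does the transition state lie?

A: The transition state comes at 53% of the stretch of the path in which the bonds change.

B: What do B2-C5 and B2-C4 show at that saddle point?

A: 53% into the stretch of the path in which the bonds change, the electronic energy at B3LYP-D3(BJ)/def2-SVP in the gas phase stands at 41.7 kcal/mol above the minimum at the reactant end of the path; B2-C5 is 1.81 Å long (bond order 0.52), B2-C4 is 1.89 Å long (0.48).

B: How far have the two bonds come there in bond order?

A: The two forming and breaking bonds have made 53% of their change in bond order at the transition state, on average: by that measure (under 40% early, over 60% late) it is central; where it lies on the way, in per cent of the stretch, is another measure.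

B: And how high is the climb?

A: The calculation finds a 41.7 kcal/mol barrier in electronic energy above the minimum at the reactant end of the path at B3LYP-D3(BJ)/def2-SVP in the gas phase. Beside it stands a 40.5 kcal/mol barrier in electronic energy above the minimum at the reactant end of the path at ωB97M-V/def2-TZVP//B3LYP-D3(BJ)/def2-SVP in the gas phase. The path runs in one stage.

B: Back to B2, now with C5 and C4 on the product side of the saddle point. What does the calculation show for the two contacts there?

A: 97% into the stretch of the path in which the bonds change, the electronic energy at B3LYP-D3(BJ)/def2-SVP in the gas phase stands at 21.2 kcal/mol above the minimum at the reactant end of the path; B2-C5 is 1.56 Å long (bond order 0.89), B2-C4 is 2.53 Å long (0.09). The point at 97% of that stretch is not the path's end: its energy stands 18.8 kcal/mol above the minimum at the product end of the path. The calculation gives a reaction energy of 2.4 kcal/mol in electronic energy between the minima at the two ends of the path at B3LYP-D3(BJ)/def2-SVP in the gas phase.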